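The bonds to be made and broken here are read from the labelled reaction `c1ccc([N+:5](=[CH2:8])[O-:3])cc1.N#C[C:7]#[C:9]C#N>>N#C[C:7]1=[C:9](C#N)[O:3][N:5](c2ccccc2)[CH2:8]1`. The step drawn here, read from left to right, is a 1,3-dipolar cycloaddition of a nitrone to an alkyne. Two bonds form, C8-C7 and O3-C9, each joining an atom of one molecule to an atom of the other. No bond is lost outright: C8-N5 drops to a single bond, and C7-C9 drops from a triple to a double bond. The nitrone `[CH2:8]=[N+:5]([O-:3])c1ccccc1` brings three atoms to this change. O3 carries the formal negative charge and is bonded to N5; N5 carries the formal positive charge and holds a phenyl ring as its third substituent; C8 is a methylene end, doubly bonded to N5 and bearing two hydrogens. The alkyne `N#C[C:7]#[C:9]C#N` brings two atoms: C7 and C9 are joined by the triple bond, and each bears one cyano group. This alkyne is symmetric as drawn, so exchanging C7 and C9 leads to the same constitution of product. The two ends of the nitrone differ, with oxygen at one end and carbon at the other, so O3 goes to one alkyne carbon and C8 to the other. The phenyl ring and both cyano groups stand outside the bonds that change, and each stays on the atom that bears it in the reactant. The product `N#C[C:7]1=[C:9](C#N)[O:3][N:5](c2ccccc2)[CH2:8]1` has a new ring of five atoms, closed through O3, N5, C8, C7 and C9. C9 now bears O3 beside its cyano group, C7 bears C8 beside its cyano group, and C8 is a methylene group between N5 and C7, with the formal charges on O3 and N5 gone.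

Gas phase, electronic energies, barriers from the complex of the two partners; the geometries come from B3LYP-D3(BJ)/def2-SVP. The two molecules first bind to a complex that lies 8.5 kcal/mol below them at B3LYP-D3(BJ)/def2-SVP; the saddle point lies above that complex and 1.5 kcal/mol below the separated molecules: hence the barriers here count from the complex. The depth of the complex is no sharp number here: in a double-zeta basis close partners borrow each other's basis functions, and that lowers both the complex and the transition state by a few kcal/mol against the separated molecules. At B3LYP-D3(BJ)/def2-SVP this step's barrier is 7.0 kcal/mol, at B3LYP-D3(BJ)/def2-TZVP 8.3 kcal/mol: a move by +1.3 kcal/mol. Eight of ten of the 230 steps of its class computed alike show a move between +1.3 kcal/mol and +2.6 kcal/mol, with a median of +2.1 kcal/mol: this step lies at the lower edge of that span. The barrier at B3LYP-D3(BJ)/def2-SVP with the class's median added came within 0.8 kcal/mol of the barrier at B3LYP-D3(BJ)/def2-TZVP in eight of ten or more of these steps: allow for as much on a next step of the class. For this step the sum is 9.1 kcal/mol and the barrier at B3LYP-D3(BJ)/def2-TZVP 8.3 kcal/mol: 0.8 kcal/mol apart, within the allowance; with nothing added the two barriers lie 1.3 kcal/mol apart; this step is itself among the 230 steps counted.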